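I begin with what the forecaster had in hand. It could see the structures, the bonds that change, the level and the medium. It could see no number of the calculation. I start from the same drawing: `C[S:5][O:8][C@@H:6](c1cccc(Cl)c1)[C:9]#[CH:3]>>C[S@:5]([CH:3]=[C:9]=[CH:6]c1cccc(Cl)c1)=[O:8]`.

The step drawn here, read from left to right, is a [2,3]-sigmatropic rearrangement of a propargylic sulfenate to an allenyl sulfoxide.

I read the drawing atom by atom. S5 carries a methyl group and sits on O8. O8 sits on C6. C6 carries a hydrogen, the chlorophenyl ring and C9. C9 is triply bonded to the terminal carbon C3, which carries one hydrogen. On the right, S5 holds the methyl group, a double bond to O8 and a new bond to C3. So C3-S5 forms and C6-O8 breaks. C9-C6 rises to a double bond. O8-S5 rises to a double bond. C3-C9 drops from triple to double. C3, C9 and C6 now make a cumulated chain, with the ring still on C6. The reacting atoms are S5, O8, C6, C9 and C3, and at the transition state they form a ring of five atoms. I commit to that reading.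

Now for the forecast. The forecaster judged the exchange of bonds strongly downhill. It concluded that the transition state would be early. It expected C6-O8 to be stretched only in part and C3-S5 to be still long. The forecaster thought the chlorophenyl ring on C6 would help C6-O8 to break. It reasoned that the soft sulfur would reach C3 easily. The forecaster argued that a polarizable sulfur and a weakly held oxygen would keep the barrier low.

I turn to the calculation, one item at a time. What shape has the path? The path runs in one stage. The saddle point carries a single imaginary frequency of 234i cm-1.

I take the breaking bond now. The reactant starts with a C6-O8 distance of 1.44 Å at the reactant end of the path. I move on to the saddle point and read a C6-O8 distance of 1.94 Å at the transition state. The forecast of 1.95 Å for C6-O8 proved 0.01 Å too long, which counts as a hit.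

Next is the forming bond. Its end point comes out as a C3-S5 distance of 1.85 Å at the product end of the path. Back at the saddle point, the same pair of atoms shows a C3-S5 distance of 2.55 Å at the transition state. The forecast of 2.35 Å for C3-S5 proved 0.20 Å too short.

I fix the measure for bonding now: bond orders are Wiberg bond orders in the IAO basis and charges are IAO charges, at B3LYP-D3(BJ)/def2-SVP. The two reacting bonds stand at C3-S5 with a bond order of 0.25 at the transition state and C6-O8 with a bond order of 0.44. The three bonds around them show C9-C6 with a bond order of 1.31, O8-S5 with a bond order of 1.13 and C3-C9 with a bond order of 2.52.

How far has each reacting bond come? C3-S5 has made 32% of its change in bond order. C6-O8 has made 52% of its change in bond order. The two forming and breaking bonds have made 42% of their change in bond order on average. I note a synchronicity of 0.75 at the transition state. The blind forecast that the transition state would be early does not hold: this is a central transition state. At the transition state, C6-O8 is further along than C3-S5. Of the stretching of the two forming and breaking bonds in the imaginary mode, C6-O8 makes up 54%.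

I check the two atoms of the sulfur-oxygen link. The reactant has S5 with a charge of 0.33 e at the reactant end of the path and O8 with a charge of -0.50 e. The saddle point has S5 with a charge of 0.62 e at the transition state and O8 with a charge of -0.64 e.

Only now do I need energies. Energies are given in free energy (low modes after Grimme, 1 M) at ωB97M-V/def2-TZVP//B3LYP-D3(BJ)/def2-SVP in the gas phase and a barrier is counted from the minimum at the reactant end of the path, unless something else is named. Across the whole step I get a reaction energy that comes to -6.3 kcal/mol in free energy (low modes after Grimme, 1 M) between the minima at the two ends of the path at ωB97M-V/def2-TZVP//B3LYP-D3(BJ)/def2-SVP in the gas phase.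

What of a surrounding medium? The barrier, counted from the reactant at its lowest located minimum, moves by 0.2 kcal/mol on the way from the gas phase into the SMD (solvation model based on density) continuum model of acetonitrile, at B3LYP-D3(BJ)/def2-SVP, in electronic energy: the two values count as about the same.

How high is the climb itself? Keeping the structures of the saddle point and of the minima on both sides as B3LYP-D3(BJ)/def2-SVP gave them, the barrier in free energy (low modes after Grimme, 1 M) above the minimum at the reactant end of the path in the gas phase is 16.9 kcal/mol at B3LYP-D3(BJ)/def2-SVP, 11.8 kcal/mol at B3LYP-D3(BJ)/def2-TZVP, 25.4 kcal/mol at M06-2X/6-31G(d), 19.4 kcal/mol at ωB97X-D/def2-TZVP and 20.9 kcal/mol at ωB97M-V/def2-TZVP. The blind forecast of 17.0 kcal/mol for the barrier in free energy (low modes after Grimme, 1 M) above the minimum at the reactant end of the path at ωB97M-V/def2-TZVP//B3LYP-D3(BJ)/def2-SVP in the gas phase proved 3.9 kcal/mol too low.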